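`C[BH-:6](C)[O+:9]=[C:5](C1CC1)C1CC1`

Which bonds change in the step below, and what margin belongs on the computed barrier of a further step of its class? B6 carries two methyl groups, the hydrogen H6 and O9, and bears a formal negative charge. O9 bears a formal positive charge and is double-bonded to C5, whose other two neighbours are ring carbons of two cyclopropyl groups. Each of these groups is a three-membered carbon ring. The step as drawn is `C[BH-:6](C)[O+:9]=[C:5](C1CC1)C1CC1>>C[B:6](C)[O:9][CH:5](C1CC1)C1CC1`. As drawn, from left to right, this step is a hydride shift from boron to carbon in the Lewis adduct of a borane and a carbonyl compound. The reactant is a single molecule, `C[BH-:6](C)[O+:9]=[C:5](C1CC1)C1CC1`, in which B6, O9 and C5 form a chain with H6 on the boron end. H6 passes from B6 to C5: the B6-H6 bond breaks and the H6-C5 bond forms. C5-O9 drops to a single bond. C5 then bears the former H6, O9 and the two cyclopropyl groups, and B6 has three neighbours: two methyl groups and O9. The product, `C[B:6](C)[O:9][CH:5](C1CC1)C1CC1`, carries no formal charge on B6 or O9, and O9 links B6 to C5 through two single bonds. No structure was relaxed in a solvent model: each such model acts on the gas-phase geometries as they are; one level serves throughout, B3LYP-D3(BJ)/def2-SVP, and the energies are electronic; each barrier stands above the reactant at its lowest located minimum. The barrier of this step is 17.8 kcal/mol in a conductor-like polarizable continuum model of acetonitrile, 18.6 kcal/mol in the SMD (solvation model based on density) continuum model of acetonitrile: the change of model shifts the barrier by +0.8 kcal/mol. With 257 steps of this class counted, this change of model moves the barrier by +0.6 kcal/mol in the median; +0.3 kcal/mol to +0.8 kcal/mol covers eight of ten steps; this step belongs to those counted and lies at the upper edge of that span. For a further step that belongs to this class, add 0.6 kcal/mol to its barrier in the conductor-like model of acetonitrile to estimate the one in the SMD model of acetonitrile; that estimate has a margin of 0.3 kcal/mol, the farthest that the span runs from its median; the margin is on the shift alone, not on how true either model is. Taking this step as the case, 17.8 kcal/mol plus 0.6 kcal/mol is 18.4 kcal/mol, beside 18.6 kcal/mol computed in the SMD model of acetonitrile; the gap, 0.2 kcal/mol, lies inside the margin; had nothing been added, 0.8 kcal/mol would lie between the two.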